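`N#CC[C:4]#[N+:7][S-:9].C/[CH:8]=[N:6]/c1ccc(Cl)cc1>>C[C@@H:8]1[S:9][N:7]=[C:4](CC#N)[N:6]1c1ccc(Cl)cc1`

`C[C:4]#[N+:7][S-:9].C/[CH:8]=[N:6]/c1ccc(Cl)cc1>>C[C:4]1=[N:7][S:9][C@H:8](C)[N:6]1c1ccc(Cl)cc1`

Taken from left to right as drawn, the one reaction is a 1,3-dipolar cycloaddition of a nitrile sulfide to an imine and so is the other.

The cyanomethyl member and the methyl member differ in one group: C4 carries a cyanomethyl group in the cyanomethyl member and a methyl group in the methyl member. Each left-hand side consists of two separate molecules. One is a nitrile sulfide, a chain of C4, N7 and S9 with a triple bond from C4 to N7, a formal positive charge on N7 and a formal negative charge on S9. The other, identical in the two members, is an imine with a double bond between C8 and N6, a methyl group on C8 and a para-chlorophenyl group on N6. Each right-hand side is one neutral molecule containing a five-membered ring. The ring runs from C4 through N6, C8 and S9 to N7 and back to C4. Two bonds form in each member: C4-N6 and S9-C8. No bond breaks. C4-N7, drawn triple on the left-hand side, is drawn double on the right-hand side, and N6-C8 drops to a single bond. The formal charges on N7 and S9 are gone on the right-hand side. The varied group is bonded directly to C4, one of the atoms whose bonds change, on both sides of each reaction: on the left-hand side at the end of the nitrile sulfide chain, on the right-hand side on the ring carbon between N6 and N7.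

Reaction energies are ranked with their signs, the more negative being the lower, and not ranked at 1.0 kcal/mol or less apart; either member's reaction energy is a difference between the separate, relaxed molecules of the two sides: right-hand side less left-hand side; the four numbers rest on the structures optimised at B3LYP-D3(BJ)/def2-SVP; the four reaction energies are electronic energies, computed for the gas phase.

At B3LYP/def2-SVP, -35.3 kcal/mol is computed as the reaction energy of the cyanomethyl member, -28.8 kcal/mol as that of the methyl member: the cyanomethyl member is lower in reaction energy by 6.5 kcal/mol.

For the reaction energy at B3LYP-D3(BJ)/def2-SVP the calculation returns -46.9 kcal/mol for the cyanomethyl member and -39.0 kcal/mol for the methyl member, so that the cyanomethyl member lies 7.9 kcal/mol lower.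

Run the methyl member's reaction forwards and the cyanomethyl member's backwards, on paper: the energy of that exchange is the methyl member's reaction energy less the cyanomethyl member's.

The cyanomethyl member's reaction energy shifts by -11.6 kcal/mol between B3LYP/def2-SVP and B3LYP-D3(BJ)/def2-SVP; the methyl member's shifts by -10.2 kcal/mol: the difference goes from +6.5 kcal/mol to +7.9 kcal/mol, a change of 1.4 kcal/mol.

From 56 reactions of this class 67 pairs were formed and counted: the median sizes are 9.8 kcal/mol for the shift of a reaction energy and 1.6 kcal/mol for the change of a difference; in eight pairs out of ten the change stays at 2.1 kcal/mol or less; ranking is possible at B3LYP/def2-SVP for 47 pairs: at B3LYP-D3(BJ)/def2-SVP the ranking comes out the same in 39, opposite in 1, too close to call in 7; that count includes this pair.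

On a further pair from this class, take the difference as it stands at B3LYP/def2-SVP and use that value at B3LYP-D3(BJ)/def2-SVP: eight pairs out of ten stay within 2.1 kcal/mol; of the 47 ranked pairs the ranking survives in 39; one reaction energy alone shifts by 9.8 kcal/mol in the median, at least double the 1.6 kcal/mol of a difference; what is measured is the change of level, not the error of either level.

In this pair the difference changes by 1.4 kcal/mol, within the rule's 2.1 kcal/mol; the ranking is the same both times: the cyanomethyl member lies lower at B3LYP/def2-SVP and at B3LYP-D3(BJ)/def2-SVP.

How often such an estimate holds was counted on some computed cases of the class; for further cases it may hold less often.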